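Student: How far does the barrier of this cycloaddition differ from one level of theory to another?

Let us begin with the step itself, `c1ccc([N+:7](=[CH2:8])[O-:6])cc1.C[C:2]#[C:5]Br>>C[C:2]1=[C:5](Br)[CH2:8][N:7](c2ccccc2)[O:6]1`. In `c1ccc([N+:7](=[CH2:8])[O-:6])cc1`, N7 carries a phenyl group and a formal positive charge, O6 carries the formal negative charge, and C8 is a methylene end. In `C[C:2]#[C:5]Br`, C2 bears a methyl group and C5 bears the bromine. Two new bonds are needed: C8-C5 forms and O6-C2 forms. As drawn, C8-N7 drops to a single bond, and C5-C2, a triple bond at the start, is a double bond in `C[C:2]1=[C:5](Br)[CH2:8][N:7](c2ccccc2)[O:6]1`. The product holds a ring made of C2, C5, C8, N7 and O6, with the methyl group, the bromine and the phenyl group still on the atoms that carried them. At the saddle point the reacting atoms form a ring of five atoms.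

The saddle point and the minima on both sides were optimised at B3LYP-D3(BJ)/def2-SVP; each other level is a single point on those geometries. What does going to each of these levels do to the barrier, and how high is the barrier at each? Before any energy, a convention: unless something else is named, an energy here is an electronic energy at B3LYP-D3(BJ)/def2-SVP in the gas phase, and a barrier is counted from the separated molecules.

Now the shifts, one level after another. Going from B3LYP-D3(BJ)/def2-SVP to M06-2X/def2-TZVP//B3LYP-D3(BJ)/def2-SVP, in electronic energy in the gas phase, raises the barrier, counted from the separated molecules, by 6.5 kcal/mol. Going from B3LYP-D3(BJ)/def2-SVP to PBE0-D3(BJ)/def2-TZVP//B3LYP-D3(BJ)/def2-SVP, in electronic energy in the gas phase, raises the barrier, counted from the separated molecules, by 2.7 kcal/mol. Going from B3LYP-D3(BJ)/def2-SVP to ωB97M-V/def2-TZVP//B3LYP-D3(BJ)/def2-SVP, in electronic energy in the gas phase, raises the barrier, counted from the separated molecules, by 5.0 kcal/mol. Going from B3LYP-D3(BJ)/def2-SVP to ωB97X-D/def2-TZVP//B3LYP-D3(BJ)/def2-SVP, in electronic energy in the gas phase, raises the barrier, counted from the separated molecules, by 7.1 kcal/mol.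

Next the barriers themselves, in the same order: the barrier in electronic energy above the separated molecules in the gas phase, always with the saddle point and the minima on both sides as optimised at B3LYP-D3(BJ)/def2-SVP, comes to 4.5 kcal/mol at B3LYP-D3(BJ)/def2-SVP, 11.0 kcal/mol at M06-2X/def2-TZVP, 7.2 kcal/mol at PBE0-D3(BJ)/def2-TZVP, 9.5 kcal/mol at ωB97M-V/def2-TZVP and 11.6 kcal/mol at ωB97X-D/def2-TZVP.

What remains is the energy of the ring closure as a whole. The geometry's own level yields a reaction energy in electronic energy between the separate, relaxed molecules of the two sides at B3LYP-D3(BJ)/def2-SVP in the gas phase that comes to -59.1 kcal/mol. The single points then give a reaction energy in electronic energy between the separate, relaxed molecules of the two sides at M06-2X/def2-TZVP//B3LYP-D3(BJ)/def2-SVP in the gas phase that comes to -56.0 kcal/mol. Then comes a reaction energy in electronic energy between the separate, relaxed molecules of the two sides at PBE0-D3(BJ)/def2-TZVP//B3LYP-D3(BJ)/def2-SVP in the gas phase that comes to -60.6 kcal/mol. After it stands a reaction energy in electronic energy between the separate, relaxed molecules of the two sides at ωB97M-V/def2-TZVP//B3LYP-D3(BJ)/def2-SVP in the gas phase that comes to -58.9 kcal/mol. The series closes with a reaction energy in electronic energy between the separate, relaxed molecules of the two sides at ωB97X-D/def2-TZVP//B3LYP-D3(BJ)/def2-SVP in the gas phase that comes to -56.7 kcal/mol.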